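A benzene ring bearing a chlorine sits on a fused heteroaromatic partner in `n1[n:8][c:3](-[c:1]2[c:7](ccc[cH:2]2)[Cl:5])[n:6]2[n:9]c(sc12)-c1c2ccccc2ccn1`, case A, and again in `Clc1ccc2[nH]c(Cn3c(=O)n4cc[n:14][c:16]([c:13]4[cH:15]3)-[c:10]3[c:17](cc(c[cH:12]3)OC)[Cl:11])nc2n1`, case B, and the single bond between the rings is the moving part in each. Each shows the passage of two linked aromatic rings through one plane. The benzene side reads alike in the pair, apart from the methoxy group of case B, which stands opposite C10. The partner side carries the contrast: C3 of case A belongs to a five-membered triazole ring that shares an edge with a second five-membered ring holding sulfur, whereas C16 of case B belongs to a six-membered pyrazine ring that shares an edge with a five-membered ring holding a carbonyl group. Both energies and geometries stem from a neural network potential named OrbMol v2. Case A is taken first, from the atoms at its axis outward. Of the four atoms beside the axis of case A, N6 belongs to a fused ring, N8 is bare, C7 bears a chlorine and C2 bears a hydrogen. Beyond N6 lies N9, a nitrogen of the sulfur-bearing ring, and the carbon on its far side carries the isoquinoline group. In the flat form of case A C7 lines up with N8, and C2 with N6. The angle between the two ring planes of case A moves from about 50° through 0° at the top to about 50°. A pair of contacts marks the edges of this passage. Where C7 of case A passes N8, Cl5···N8 closes to 2.94 Å at the top. On the edge where C2 of case A faces N6, the closest contact at the top is H2···N9 at 2.23 Å. The angle C1-C3-N6 of case A reads 125° at the top, against 123° at the outset and 123° at the finish. C1-C3 of case A keeps the value 1.47 Å from start to end. The benzene ring of this molecule bears the chlorine as its sole substituent. The potential was fitted to ωB97M-V with def2-TZVPD. Case B brings a benzene ring of the same pattern at the axis to a different partner. Of the four atoms beside the axis of case B, C13 belongs to a fused ring, N14 is bare, C17 bears a chlorine and C12 bears a hydrogen. Beyond C13 lies a ring carbon holding H15, and the ring nitrogen next along carries a methylene link to a chlorine-bearing fused heteroaromatic group. At the top C13 of case B faces C12 and N14 faces C17. At the top the twist of one ring against the other of case B comes to 0°; it is about 60° at the outset and about 60° at the finish. The edges pair up like those of case A, but one contact is now between two hydrogens. At the top, where C13 of case B meets C12, H15···H12 is down to 1.77 Å. Where N14 of case B passes C17, N14···Cl11 closes to 2.84 Å at the top. At the top the angle C16-C10-C17 of case B comes to 125°; it is 123° at the outset and 123° at the finish. C16-C10 of case B reads 1.49 Å at the top, against 1.48 Å at the outset and 1.48 Å at the finish. Gas-phase electronic energy is meant, counted from the starting minimum. Case A needs a climb of 2.5 kcal/mol to the saddle point for case A, and case B needs a climb of 7.9 kcal/mol to the saddle point for case B. A single starting conformer stands behind each barrier. Start and end carry the same drawing in each molecule. End minus start of case A comes to 0.0 kcal/mol, and the two count as level. The end of case B lies at 0.2 kcal/mol against the start, which counts as level. Each molecule has a single located transition state here, and more may exist. Set side by side, the climbs give a single comparison. Case B has the higher barrier, 5.4 kcal/mol above that of case A. That comparison carries one caution. These molecules differ in more than the groups beside the axis.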